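`O=[c:7]1[o:5][c:6](-c2ccc(Cl)s2)[n:4][s:9]1`

The bonds that have to break, C6-O5 and S9-C7, both lie in the ring of the starting molecule in `O=[c:7]1[o:5][c:6](-c2ccc(Cl)s2)[n:4][s:9]1>>O=[C:7]=[O:5].Clc1ccc([C:6]#[N+:4][S-:9])s1`. The step drawn here, read from left to right, is a loss of carbon dioxide from a 1,3,4-oxathiazol-2-one to a nitrile sulfide. The starting molecule, `O=[c:7]1[o:5][c:6](-c2ccc(Cl)s2)[n:4][s:9]1`, is a five-membered ring of two carbons, one nitrogen, one oxygen and one sulfur. C7 is the carbonyl carbon: it holds an exocyclic oxygen and is joined within the ring to O5 and S9. C6 lies between O5 and N4 in the ring and carries a chlorothiophene ring, attached through the carbon next to the thiophene sulfur; the chlorine stands on the other carbon next to that sulfur. The product side has two separate molecules. One is `O=[C:7]=[O:5]`, made up of C7, O5 and the exocyclic oxygen of the reactant, and in it C7-O5 rises to a double bond. The other is `[S-:9][N+:4]#[C:6]c1ccc(Cl)s1`, an open chain in which C6 bears the chlorothiophene ring, C6-N4 is drawn as a triple bond and S9 is the terminal atom, bonded to N4 alone. N4 carries a formal positive charge and S9 a formal negative one, while the reactant is drawn with no formal charges. No bond forms between atoms that were unbonded in the reactant. All energies are electronic energies in the gas phase; each reaction energy is taken between the separate, relaxed molecules of the two sides; the two levels differ in how the energy is computed, not in the structures: the geometries are those of B3LYP-D3(BJ)/def2-SVP. For this step the calculation gives a reaction energy of 13.6 kcal/mol at B3LYP-D3(BJ)/def2-SVP and of 22.6 kcal/mol at ωB97M-V/def2-TZVP, a shift of +9.0 kcal/mol. For this class (261 counted steps), the shift has its median at +7.5 kcal/mol; +6.1 kcal/mol to +9.0 kcal/mol holds eight of ten; among those counted, this step lies at the upper end of that span. On a further step of the class, the class's rule gives that step's reaction energy at ωB97M-V/def2-TZVP as the one at B3LYP-D3(BJ)/def2-SVP plus 7.5 kcal/mol, with a margin of 1.5 kcal/mol, as far as that span reaches from the median; the margin tells how well the one level can stand in for the other in this class, not how accurate either is. This step by the rule: 13.6 kcal/mol plus 7.5 kcal/mol comes to 21.1 kcal/mol; the calculation at ωB97M-V/def2-TZVP has 22.6 kcal/mol; the difference, 1.5 kcal/mol, is inside the margin.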